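In `CCO/[CH:6]=[CH:7]\[CH2:3][O:8][CH:4]=[CH2:1]>>CCO[C@@H:6]([CH2:1][CH:4]=[O:8])[CH:7]=[CH2:3]` one bond has to be made, C1-C6, and one has to be broken, O8-C3.

How are these four atoms connected in the reactant? Reading along `[CH2:1]=[CH:4][O:8][CH2:3]/[CH:7]=[CH:6]\OCC`, C1 is the methylene end of a vinyl group whose other carbon, C4, is bonded to O8. O8 is bonded to the methylene carbon C3, C3 is bonded to C7, and C7 is double-bonded to C6, which carries the ethoxy group and a hydrogen. The ethoxy group and C3 are drawn cis across C7-C6. The reacting atoms thus make up one open chain, C1, C4, O8, C3, C7, C6, with a carbon-carbon double bond at each end. The new bond joins the two ends of that chain, and the bond that breaks is the middle one.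

What must happen to the remaining bonds of the chain? Valence settles this. With C1-C6 as a new bond, C1-C4 drops to a single bond and C7-C6 drops to a single bond. With O8-C3 lost, C4-O8 rises to a double bond and C3-C7 rises to a double bond.

What comes out at the other end? The product is `[CH2:3]=[CH:7][C@H:6]([CH2:1][CH:4]=[O:8])OCC`. The aldehyde group is C4 and O8, C1 is a methylene carbon between C4 and C6, and C7 and C3 are the vinyl group on C6. C6 bears a hydrogen, the ethoxy group, C1 and C7, which makes it a stereocentre. The atoms are the same on both sides and each labelled carbon keeps its hydrogens, so the step is a rearrangement within one molecule.

What lies between the two structures? All six bond changes belong to the same step, and at the saddle point the reacting atoms form a ring of six atoms in a boat shape. What does the climb to that saddle point cost?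

Energies are electronic, at B3LYP-D3(BJ)/def2-SVP; the barrier is counted from the minimum at the reactant end of the path; each number in a solvent rests on single points at the gas-phase geometries and is set against the gas phase; 0.5 kcal/mol or less counts as about the same. The calculation gives this rearrangement a barrier of 31.6 kcal/mol in the gas phase.

Acetonitrile lowers the barrier by 2.9 kcal/mol in the conductor-like model and lowers it by 2.7 kcal/mol in SMD. Toluene lowers the barrier by 1.5 kcal/mol in the conductor-like model and lowers it by 1.6 kcal/mol in SMD. Of the two solvents in the conductor-like model, acetonitrile gives the lower barrier, by 1.4 kcal/mol.

By charge is meant the IAO charge. The labelled atoms are C1, C3, C4, C6, C7 and O8, and the bonds that change at them are C1-C6, which forms, O8-C3, which breaks, C4-O8 and C3-C7, which rise to double bonds, and C1-C4 and C7-C6, which drop to single bonds. At the transition state the labelled atoms bear 0.36 e more charge, signs aside, than at the reactant end of the path. In every 100 steps computed alike whose labelled atoms bear over 0.10 e more charge, signs aside, at the transition state, acetonitrile in the conductor-like model lowers the barrier in 64, raises it in 16 and leaves it about the same in 20: this step belongs to the 64 with the lower barrier; in SMD acetonitrile lowers this step's barrier.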